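Begin at the reactant end of the path, before any bond has started to change. Two molecules stand side by side there, and here is the whole step as drawn: `CO/[CH:9]=[CH:6]/C#N.FC(F)(F)[C:10](=[O:3])[O:7][OH:2]>>CO[C@H:9]1[C@H:6](C#N)[O:2]1.FC(F)(F)[C:10]([OH:3])=[O:7]`. The step drawn here, read from left to right, is an epoxidation of an alkene by a peracid (the Prilezhaev reaction).

What are you looking at on the left? One molecule is an alkene, with a double bond between C9 and C6. Each of these two carbons carries one hydrogen and one further group. Which groups? C9 bears a methoxy group, attached through its oxygen, and C6 bears a cyano group, attached through its carbon. So the two ends of this double bond carry different groups, and you should keep them apart as you read on.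

The other molecule is the peracid, here trifluoroperacetic acid. Walk along it atom by atom. A trifluoromethyl group sits on C10. C10 holds O3 by a double bond and O7 by a single bond. O7 is joined to O2, and O2 carries H2.

Now look at the right-hand side. What has become of the alkene? It is now an epoxide, a three-membered ring of two carbons and one oxygen. Follow the labels and you see that the ring oxygen is O2, so this is the atom that has crossed from the peracid to the alkene. C9-O2 forms and C6-O2 forms. C9-C6 drops to a single bond. The methoxy group is still on C9 and the cyano group is still on C6.

And what has become of the peracid? It is now trifluoroacetic acid, with the trifluoromethyl group still on C10. The O2-O7 bond breaks, and the O2-H2 bond breaks as well. Where does H2 go? It goes to the other oxygen on C10: H2-O3 forms. C10-O3 drops to a single bond, and O7-C10 rises to a double bond. The two oxygens on C10 have traded their roles: O3 was the double-bonded one on the left, and O7 is the double-bonded one on the right.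

How many bonds is that? Three form, two break, and three further bonds change their order, all in the same step.

At B3LYP-D3(BJ)/def2-SVP in the gas phase: electronic energies, counted from the complex of the two partners; a bond's progress is the share made of its change in Wiberg bond order between the path's two ends. The step has a barrier of 18.9 kcal/mol and a reaction energy of -48.6 kcal/mol. The saddle point in numbers: C9-O2 2.33 Å (bond order 0.15), C6-O2 1.95 Å (bond order 0.38), H2-O3 1.68 Å (bond order 0.13), O2-H2 1.01 Å (bond order 0.73) and O2-O7 1.88 Å (bond order 0.46). There the several forming and breaking bonds have come 26% of their way on the mean; in its class, 120 steps computed alike, the median is 28% and eight of ten lie between 23% and 32%: this step lies inside that span. Cut in two at their median reaction energy, -52.6 kcal/mol, these steps part so: the more downhill half has its saddle points at a median of 27%, the other half at 29%: in this class the bonds have come less far at the saddle points of the more downhill steps; this step is of the less downhill half. Taken class by class, 87 classes computed alike: the classes' saddle points lie at a median of 27% in the third with the most downhill median reaction energies (-107.9 kcal/mol to -31.5 kcal/mol), 39% in the middle third, 51% in the third at the uphill end (-9.5 kcal/mol to +39.7 kcal/mol); this step's class, at -52.6 kcal/mol, belongs to the first third; for related steps textbooks know this direction, the more downhill the earlier the saddle point, as the Hammond postulate. In this step's class the bonds have come within 5 points of the class's median in eight of ten or more of the steps: so much to allow for on a next step of the class; less far the more downhill that next step is.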